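Student: What does this step do to its two molecules, atom by atom?

Tutor: Let us start with the groups on the reacting atoms, and for that we need the step as drawn: `C[C:2](Cl)=[C:3]=O.[CH2:5]=[O:4]>>C[C@@:2]1(Cl)[C:3](=O)[O:4][CH2:5]1`. The step drawn here, read from left to right, is a [2+2] cycloaddition of a ketene with a carbonyl compound to a beta-lactone. On the left stand two molecules. One is the ketene `C[C:2](Cl)=[C:3]=O`, where a methyl group and a chlorine atom sit on C2, the outer carbon of the C2-C3 double bond, and C3 carries a doubly bonded oxygen atom. The other is formaldehyde, `[CH2:5]=[O:4]`, whose C5 bears two hydrogen atoms and is joined to O4 by a double bond. On the right stands one molecule, the beta-lactone `C[C@:2]1(Cl)[CH2:5][O:4][C:3]1=O`, which contains a four-membered ring. Two bonds are new on that side. C2-C5 forms, joining the outer ketene carbon to the formaldehyde carbon. C3-O4 forms between the central ketene carbon and the formaldehyde oxygen. No drawn bond is gone, though C2-C3 drops to a single bond and C5-O4 drops to a single bond. C2 is drawn as a stereocentre with one defined configuration on the right. In this class two molecules become one; everything here is at B3LYP-D3(BJ)/def2-SVP in the gas phase, the geometries and harmonic frequencies too; both reaction energies are taken between the separate, relaxed molecules of the two sides, the reactant side's energy being taken off the product side's. This step's reaction energy is -42.1 kcal/mol in electronic energy and -36.8 kcal/mol with zero-point energy: a correction of +5.3 kcal/mol. Zero-point energy is what vibrations hold even at absolute zero; two molecules end as one, so free motion has turned into further vibrations, and the product side holds more zero-point energy. Class aside, over 22,029 computed steps in which two molecules become one, none larger than 28 non-hydrogen atoms, +4.5 kcal/mol is the median correction, and from +3.4 kcal/mol to +5.6 kcal/mol lie four in five; where no class is known, add 4.5 kcal/mol to the electronic reaction energy and keep a margin of 1.1 kcal/mol. That margin comes from the classes counted, most of them cycloadditions, and holds less often outside them. For the 383 steps counted in this class alone the correction has a median of +4.8 kcal/mol and spans +4.2 kcal/mol to +5.2 kcal/mol in four cases of five; this step's own correction lies over that range. For a further step of the class: add 4.8 kcal/mol to its electronic reaction energy to obtain the one with zero-point energy; margin 0.6 kcal/mol, that range's farthest reach from its median; the two margins come from how far the corrections scatter; the error of the level itself is in neither. On this step, by the count of molecules alone, -42.1 kcal/mol plus 4.5 kcal/mol gives -37.6 kcal/mol, 0.8 kcal/mol from the computed -36.8 kcal/mol: inside the count's margin of 1.1 kcal/mol. The class's rule yields -42.1 kcal/mol plus 4.8 kcal/mol, that is -37.3 kcal/mol, and leaves 0.5 kcal/mol to the computed -36.8 kcal/mol: inside the class's margin of 0.6 kcal/mol; of the two the class's rule lands nearer; a step beyond the end of the class's range that lies nearer the median can still lie inside the class's margin, which is that range's longer side.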